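Two groups flank the reacting atoms in `Fc1ccc([N:3]=[N+:2]=[N-:8])cc1.CCOC[C:4]#[CH:9]>>CCOC[c:4]1[n:8][n:2][n:3](-c2ccc(F)cc2)[cH:9]1`: the fluorophenyl ring sits on N3 of the azide, and the ethoxymethyl group sits on C4 of the alkyne, whose other carbon, C9, bears a hydrogen. N2 stands at the centre of the azide chain and N8 at its free end. As drawn, from left to right, this step is a 1,3-dipolar cycloaddition of an azide to an alkyne. As drawn, N3-C9 forms and N8-C4 forms. The product `CCOCc1cn(-c2ccc(F)cc2)nn1` carries a five-membered ring of three nitrogens and two carbons.

Two questions arise from these structures: how high the saddle point stands, and what energy the finished ring is worth. The forecaster thought that the fluorine and the ether oxygen would perturb the reaction weakly. It reasoned that both frontier orbital gaps would be large. The forecaster expected that the linear azide and the linear alkyne would have to bend substantially. The forecaster concluded that the barrier should reflect both demands. For the overall energy, the forecaster reasoned that two pi bonds would be traded for two sigma bonds, and it expected the new ring to make the reaction energy strongly negative.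

For the numbers that follow, unless the sentence names something else, read every energy as electronic energy at ωB97M-V/def2-TZVP on geometries from B3LYP-D3(BJ)/def2-SVP in the gas phase and every barrier as measured from the separated molecules. The calculation arrives at a barrier that comes to 18.7 kcal/mol in electronic energy above the separated molecules at ωB97M-V/def2-TZVP//B3LYP-D3(BJ)/def2-SVP in the gas phase. The blind forecast of 25.0 kcal/mol for the barrier in electronic energy above the separated molecules at ωB97M-V/def2-TZVP//B3LYP-D3(BJ)/def2-SVP in the gas phase was 6.3 kcal/mol too high.

The zero-point correction gives a barrier that comes to 19.2 kcal/mol in electronic energy with zero-point energy above the separated molecules at ωB97M-V/def2-TZVP//B3LYP-D3(BJ)/def2-SVP in the gas phase. The enthalpy of activation is the heat content of the saddle point minus that of the separated molecules, with zero-point and thermal vibrational energy included. The next entry is a barrier that comes to 19.0 kcal/mol in enthalpy above the separated molecules at ωB97M-V/def2-TZVP//B3LYP-D3(BJ)/def2-SVP in the gas phase. Free energy comes next, with a barrier that comes to 30.9 kcal/mol in free energy (harmonic, 1 atm) above the separated molecules at ωB97M-V/def2-TZVP//B3LYP-D3(BJ)/def2-SVP in the gas phase and a barrier that comes to 29.0 kcal/mol in free energy (harmonic, 1 M) above the separated molecules at ωB97M-V/def2-TZVP//B3LYP-D3(BJ)/def2-SVP in the gas phase. The treatment of low modes gives a barrier that comes to 32.6 kcal/mol in free energy (low modes after Grimme, 1 atm) above the separated molecules at ωB97M-V/def2-TZVP//B3LYP-D3(BJ)/def2-SVP in the gas phase and a barrier that comes to 30.7 kcal/mol in free energy (low modes after Grimme, 1 M) above the separated molecules at ωB97M-V/def2-TZVP//B3LYP-D3(BJ)/def2-SVP in the gas phase.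

The geometries now stay fixed while the method of the energy changes: the barrier in electronic energy above the separated molecules in the gas phase, always with the saddle point and the minima on both sides as optimised at B3LYP-D3(BJ)/def2-SVP, comes to 12.9 kcal/mol at B3LYP-D3(BJ)/def2-SVP, 18.5 kcal/mol at ωB97X-D/6-311+G(d,p), 17.1 kcal/mol at ωB97X-D/def2-SVP, 20.6 kcal/mol at ωB97X-D/def2-TZVP and 18.7 kcal/mol at ωB97M-V/def2-TZVP. Counted against the level of the geometry, from B3LYP-D3(BJ)/def2-SVP to ωB97X-D/def2-SVP//B3LYP-D3(BJ)/def2-SVP the barrier, counted from the separated molecules, rises by 4.2 kcal/mol; both barriers are in electronic energy in the gas phase. In the same comparison, from B3LYP-D3(BJ)/def2-SVP to ωB97X-D/6-311+G(d,p)//B3LYP-D3(BJ)/def2-SVP the barrier, counted from the separated molecules, rises by 5.6 kcal/mol; both barriers are in electronic energy in the gas phase. Likewise, from B3LYP-D3(BJ)/def2-SVP to ωB97X-D/def2-TZVP//B3LYP-D3(BJ)/def2-SVP the barrier, counted from the separated molecules, rises by 7.7 kcal/mol; both barriers are in electronic energy in the gas phase.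

Continuum models of solvent come last: going from the gas phase to a conductor-like polarizable continuum model of acetonitrile at B3LYP-D3(BJ)/def2-SVP, in electronic energy, raises the barrier, counted from the separated molecules, by 1.7 kcal/mol, and going from the gas phase to the SMD (solvation model based on density) continuum model of acetonitrile at B3LYP-D3(BJ)/def2-SVP, in electronic energy, moves the barrier, counted from the separated molecules, by 0.5 kcal/mol: the two values count as about the same. Two further models remain: going from the gas phase to a conductor-like polarizable continuum model of toluene at B3LYP-D3(BJ)/def2-SVP, in electronic energy, moves the barrier, counted from the separated molecules, by 1.0 kcal/mol: the two values count as about the same, and going from the gas phase to the SMD (solvation model based on density) continuum model of toluene at B3LYP-D3(BJ)/def2-SVP, in electronic energy, moves the barrier, counted from the separated molecules, by 0.3 kcal/mol: the two values count as about the same.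

What remains is where the step leads. The path has a -68.9 kcal/mol reaction energy in electronic energy between the minima at the two ends of the path at ωB97M-V/def2-TZVP//B3LYP-D3(BJ)/def2-SVP in the gas phase. The geometry's own level has a -67.0 kcal/mol reaction energy in electronic energy between the minima at the two ends of the path at B3LYP-D3(BJ)/def2-SVP in the gas phase. The separated molecules give a -73.4 kcal/mol reaction energy in electronic energy between the separate, relaxed molecules of the two sides at ωB97M-V/def2-TZVP//B3LYP-D3(BJ)/def2-SVP in the gas phase. The blind forecast of -62.0 kcal/mol for the reaction energy in electronic energy between the separate, relaxed molecules of the two sides at ωB97M-V/def2-TZVP//B3LYP-D3(BJ)/def2-SVP in the gas phase was 11.4 kcal/mol too high.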